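`FC(F)(F)c1ccc([N:9]=[N+:2]=[N-:8])cc1.CS(=O)(=O)[C:6]#[N:7]`

I start with what is drawn. N9 is the azide nitrogen that carries the benzene ring, and the ring carbon opposite bears a trifluoromethyl group. N2 is the central azide nitrogen and N8 the terminal one. C6 is the nitrile carbon, and it bears the methylsulfonyl group. N7 is the nitrile nitrogen, the end of that triple bond.

The step as drawn: `FC(F)(F)c1ccc([N:9]=[N+:2]=[N-:8])cc1.CS(=O)(=O)[C:6]#[N:7]>>CS(=O)(=O)[c:6]1[n:9](-c2ccc(C(F)(F)F)cc2)[n:2][n:8][n:7]1`

As drawn, from left to right, this step is a 1,3-dipolar cycloaddition of an organic azide to a nitrile.

I read the two sides against each other. N9-C6 forms. N8-N7 forms. The product holds a five-membered ring of one carbon and four nitrogens, and both groups stay where they were: the benzene ring on N9, the methylsulfonyl group on C6.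

What must I ask now? How high is the barrier to this ring? How far does that number differ from level to level on the same structures? I leave both open and fix the geometries. The saddle point and the minima on both sides were optimised at B3LYP-D3(BJ)/def2-SVP. Every other level is a single point on those geometries. The level is B3LYP-D3(BJ)/def2-SVP in the gas phase and the energies are given in electronic energy, unless something else is named; a barrier is counted from the separated molecules.

I begin with the saddle point at its own geometry level. The calculation gives a barrier of 9.8 kcal/mol in electronic energy above the separated molecules at B3LYP-D3(BJ)/def2-SVP in the gas phase. I turn to the other basis set, and the single point on the saddle point carries a barrier of 10.2 kcal/mol in electronic energy above the separated molecules at B3LYP-D3(BJ)/6-31G(d)//B3LYP-D3(BJ)/def2-SVP in the gas phase. Then I turn to the other functional name, and that single point carries a barrier of 9.7 kcal/mol in electronic energy above the separated molecules at PBE0-D3(BJ)/def2-SVP//B3LYP-D3(BJ)/def2-SVP in the gas phase.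

Now the two ends of the step. I take the same three levels in the same order. The first entry is a reaction energy of -37.7 kcal/mol in electronic energy between the separate, relaxed molecules of the two sides at B3LYP-D3(BJ)/def2-SVP in the gas phase. Next comes a reaction energy of -38.3 kcal/mol in electronic energy between the separate, relaxed molecules of the two sides at B3LYP-D3(BJ)/6-31G(d)//B3LYP-D3(BJ)/def2-SVP in the gas phase. The third entry is a reaction energy of -46.2 kcal/mol in electronic energy between the separate, relaxed molecules of the two sides at PBE0-D3(BJ)/def2-SVP//B3LYP-D3(BJ)/def2-SVP in the gas phase.

Back to the barrier alone, and to the distance of each single point from the geometry's own level. I take the basis set again: going from B3LYP-D3(BJ)/def2-SVP to B3LYP-D3(BJ)/6-31G(d)//B3LYP-D3(BJ)/def2-SVP, in electronic energy in the gas phase, moves the barrier, counted from the separated molecules, by 0.4 kcal/mol, which counts as about the same. I finish with the remaining level: going from B3LYP-D3(BJ)/def2-SVP to PBE0-D3(BJ)/def2-SVP//B3LYP-D3(BJ)/def2-SVP, in electronic energy in the gas phase, moves the barrier, counted from the separated molecules, by 0.1 kcal/mol, which counts as about the same. Outside that comparison, ωB97M-V/def2-TZVP, which benchmarks usually find more accurate, gives this step a barrier of 17.8 kcal/mol on the same geometries. ωB97M-V/def2-TZVP also gives this step a reaction energy of -36.5 kcal/mol, though there it is not clearly the better level.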